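`C/[N+:8]([O-:5])=[CH:7]/c1cccc(Cl)c1.CC[C:4]#[CH:3]`

Five atoms, O5, N8, C7, C3 and C4, make up the ring in which the bonds change in `C/[N+:8]([O-:5])=[CH:7]/c1cccc(Cl)c1.CC[C:4]#[CH:3]>>CC[C:4]1=[CH:3][C@@H:7](c2cccc(Cl)c2)[N:8](C)[O:5]1`.

As drawn, from left to right, this step is a 1,3-dipolar cycloaddition of a nitrone to an alkyne.

On the left, C7 carries a hydrogen and the chlorophenyl ring and is double-bonded to N8. N8 carries a methyl group and a formal plus charge, and it is joined to O5, which has the formal minus charge. In the other molecule, the triple bond C3-C4 has a hydrogen on C3 and an ethyl group on C4. Two bonds form, C7-C3 and O5-C4. C7-N8 drops to a single bond, and C3-C4 is drawn as a double bond in the product. The product is a five-membered ring.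

How high is the barrier to getting there? And which number do we mean by the barrier: which kind of energy, counted from which starting point?

Here the level is ωB97M-V/def2-TZVP//B3LYP-D3(BJ)/def2-SVP in the gas phase, energies are told in electronic energy and a barrier is measured from the separated molecules, save where something else is named. For this pair the calculation gives a barrier that comes to 14.8 kcal/mol above the separated molecules, in electronic energy at ωB97M-V/def2-TZVP//B3LYP-D3(BJ)/def2-SVP in the gas phase.

A chemist planning a reaction wants the other kinds of energy too, taken one at a time. The first correction gives a barrier that comes to 15.5 kcal/mol above the separated molecules, in electronic energy with zero-point energy at ωB97M-V/def2-TZVP//B3LYP-D3(BJ)/def2-SVP in the gas phase. Thermal terms then give a barrier that comes to 15.1 kcal/mol above the separated molecules, in enthalpy at ωB97M-V/def2-TZVP//B3LYP-D3(BJ)/def2-SVP in the gas phase.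

The next kind of barrier is the one that enters a rate constant, the heat of activation with the entropy of activation weighed against it. Its first version is a barrier that comes to 27.9 kcal/mol above the separated molecules, in free energy (harmonic, 1 atm) at ωB97M-V/def2-TZVP//B3LYP-D3(BJ)/def2-SVP in the gas phase. Treating the low modes differently gives a barrier that comes to 28.9 kcal/mol above the separated molecules, in free energy (low modes after Grimme, 1 atm) at ωB97M-V/def2-TZVP//B3LYP-D3(BJ)/def2-SVP in the gas phase. The standard state is the remaining choice, and here it gives a barrier that comes to 26.0 kcal/mol above the separated molecules, in free energy (harmonic, 1 M) at ωB97M-V/def2-TZVP//B3LYP-D3(BJ)/def2-SVP in the gas phase. Both choices at once give a barrier that comes to 27.0 kcal/mol above the separated molecules, in free energy (low modes after Grimme, 1 M) at ωB97M-V/def2-TZVP//B3LYP-D3(BJ)/def2-SVP in the gas phase.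

From where is all this counted? So far the zero has been the separated molecules. The two partners can also sit together first as a complex, and that minimum is a second place to start. From there the calculation has a barrier that comes to 21.1 kcal/mol above the complex of the two partners, in electronic energy at ωB97M-V/def2-TZVP//B3LYP-D3(BJ)/def2-SVP in the gas phase. The thermal terms give a barrier that comes to 20.0 kcal/mol above the complex of the two partners, in enthalpy at ωB97M-V/def2-TZVP//B3LYP-D3(BJ)/def2-SVP in the gas phase. The same zero yields a barrier that comes to 23.8 kcal/mol above the complex of the two partners, in free energy (harmonic, 1 M) at ωB97M-V/def2-TZVP//B3LYP-D3(BJ)/def2-SVP in the gas phase. With the low modes treated as before, the figure is a barrier that comes to 22.6 kcal/mol above the complex of the two partners, in free energy (low modes after Grimme, 1 M) at ωB97M-V/def2-TZVP//B3LYP-D3(BJ)/def2-SVP in the gas phase.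

Counted from the complex of the two partners the barrier in electronic energy at B3LYP-D3(BJ)/def2-SVP in the gas phase is 8.2 kcal/mol higher than counted from the separated molecules. The depth of the complex is no sharp number here: in a double-zeta basis close partners borrow each other's basis functions, and that lowers both the complex and the transition state by a few kcal/mol against the separated molecules.

The product end shows a reaction energy of -36.9 kcal/mol between the minima at the two ends of the path, in electronic energy at B3LYP-D3(BJ)/def2-SVP in the gas phase.

The same path shows a reaction energy of -42.3 kcal/mol between the minima at the two ends of the path, in electronic energy at ωB97M-V/def2-TZVP//B3LYP-D3(BJ)/def2-SVP in the gas phase.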